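`C=CC[N+:5](=[CH2:9])[O-:4].C[C:6](C(F)(F)F)=[CH2:1]`

Start with the ring of reacting atoms, the one that exists at the saddle point: O4, N5, C9, C6 and C1, five atoms in all, with an exo shape. Every bond that changes in this step lies among these five atoms, so keep your eye on them. The step is drawn as `C=CC[N+:5](=[CH2:9])[O-:4].C[C:6](C(F)(F)F)=[CH2:1]>>C=CC[N:5]1[CH2:9][C@@:6](C)(C(F)(F)F)[CH2:1][O:4]1`.

The step drawn here, read from left to right, is a 1,3-dipolar cycloaddition of a nitrone to an alkene.

What is the nitrone here? N5 carries a formal positive charge and O4 a formal negative charge. N5 is double-bonded to C9, a methylene end, and single-bonded to O4. Its third substituent is an allyl group, attached through that group's methylene carbon. The carbon-carbon double bond of the allyl group is not among the reacting atoms, and it stands unchanged in the product.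

And the alkene? C6 and C1 share its double bond. C1 is a methylene end, and C6 bears two groups, a methyl group and a trifluoromethyl group.

So what sits on the reacting atoms? C9 and C1 carry only hydrogens, N5 carries the allyl group, O4 carries nothing beyond N5, and C6 carries the methyl and trifluoromethyl groups. The two ends of the alkene are therefore different as drawn, and so are the two ends of the nitrone.

Which bonds form? Two of them: the new bond O4-C1 and the new bond C9-C6. Look at the pairing. The oxygen of the nitrone goes to the methylene end of the alkene, and the methylene carbon of the nitrone goes to the carbon with the two groups.

What becomes of the double bonds? C9-N5 drops to a single bond, and C6-C1 drops to a single bond. N5-O4 is drawn as a single bond on both sides, and the formal charges on N5 and O4 are gone from the product.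

What does the product look like? N5, C9, C6, C1 and O4 make up a five-membered ring. C9 and C1 are ring methylene groups, and C6 is a ring carbon with four carbon neighbours: C9, C1, the methyl carbon and the trifluoromethyl carbon. C6 is drawn with a defined configuration.

Counted from the complex of the two partners, the energies are electronic, at B3LYP-D3(BJ)/def2-SVP in the gas phase; how far a bond has come is measured by the share made of its change in Wiberg bond order from end to end of the path.

12.7 kcal/mol up to the saddle point, -24.6 kcal/mol from end to end of the path.

The saddle point has C9-C6 at 2.21 Å (bond order 0.36) and O4-C1 at 2.03 Å (bond order 0.40).

The 415 steps of its class, computed alike, have a median of 39% for how far the two forming bonds have come at the saddle point, and eight of ten lie between 30% and 42%; here it is 39% on the mean: this step lies inside that span.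

Cut in two at their median reaction energy, -20.9 kcal/mol, these steps part so: the more downhill half has its saddle points at a median of 37%, the other half at 41%: in this class the bonds have come less far at the saddle points of the more downhill steps; this step is of the more downhill half.

Three classes, computed alike and ordered by their median reaction energies, each with that median and, behind it, the median of how far the bonds have come at its saddle points: a Curtius rearrangement, 165 steps: -47.7 kcal/mol, 35%; this step's class, 415 steps: -20.9 kcal/mol, 39%; a 1,3-dipolar cycloaddition of nitrous oxide to an alkene, 71 steps: +0.9 kcal/mol, 42%.

Within 9 points of the median of this step's class: there lie eight of ten or more of its steps, and so much a next step of the class has to allow for; less far the more downhill that next step is. Endo and exo go by the alkene's methyl group here, and not by its trifluoromethyl group. At the more reliable ωB97M-V/def2-TZVP the median reaction energy for the Curtius rearrangement would be about -56 kcal/mol in place of -47.7 kcal/mol. At ωB97M-V/def2-TZVP the median reaction energy for the 1,3-dipolar cycloaddition of nitrous oxide to an alkene would be about -5 kcal/mol in place of +0.9 kcal/mol, so over half of the steps counted for it are downhill, not uphill.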